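Question: for the step `COC(=O)[c:4]1[cH:1][cH:2]oc(=O)[cH:5]1.C[C:9]#[C:8]C>>COC(=O)[C:4]1=[CH:1][C@@H:2]2OC(=O)[C@H:5]1[C:9](C)=[C:8]2C`, how high is the barrier, how long are the two forming bonds at the transition state, and what does that transition state look like?

The forecaster could see the structures, the bonds that change, the level of theory and the medium, and it could see no number of the calculation. The step drawn here, read from left to right, is a Diels-Alder reaction of a 2-pyrone with an alkyne. Partner A is `COC(=O)[c:4]1[cH:1][cH:2]oc(=O)[cH:5]1`, which bears C1, C2, C4 and C5, and partner B is `C[C:9]#[C:8]C`, which bears C8 and C9.

The drawing gives the following. The ring of partner A has six atoms: C5, C4, C1, C2, the ring oxygen and the carbonyl carbon of the lactone. C4 bears the ester group, C5 lies between C4 and the lactone carbonyl, and C2 is joined to the ring oxygen. The four carbons C5, C4, C1 and C2 are the diene unit, and partner B has a methyl group on each of C8 and C9. Two bonds form, C5-C9 and C2-C8, so a new ring closes and the oxygen and carbonyl carbon of the lactone become a bridge between C2 and C5. In the product C4-C1 rises to a double bond, C5-C4 and C1-C2 drop to single bonds, and the triple bond C9-C8 becomes a double bond.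

The forecaster reasoned that an alkyne bearing two methyl groups and no activating substituent would be a sluggish partner. It assumed that the ester on C4 and the conjugated lactone would leave the diene unit electron-poor. It pictured the methyl groups donating weakly into that ring. The forecaster thought that neither partner would be strongly polarized. The forecaster inferred its figure for the barrier from that sluggishness.

For the two lengths, the forecaster thought that C5 would be the most electrophilic end of the diene unit, lying next to the lactone carbonyl and the ester-bearing C4, but it was mistaken about the lactone carbonyl, which makes the far end, C2, electrophilic rather than C5. It mistakenly reasoned that C2 would be comparatively nucleophilic beside the ring oxygen, whose lone pair in fact enriches C1 and C5 rather than C2. The forecaster concluded that the alkyne should engage C5 more strongly, and that C5-C9 should therefore be the shorter bond. The forecaster judged that the methyl groups would not tell C8 from C9, and it expected only a moderate difference in length. A central transition state was expected from partly formed bonds of typical cycloaddition length.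

The calculation locates a saddle point with a single imaginary frequency of 461i cm-1. The bond on the carbonyl side comes out with C5-C9 measuring 2.25 Å at the transition state. The forecast of 2.15 Å for C5-C9 is 0.10 Å shorter than the calculated value and counts as a hit. On the side of the ring oxygen, the optimised structure has C2-C8 measuring 2.23 Å. The forecast of 2.35 Å for C2-C8 is 0.12 Å longer than the calculated value and counts as a hit. For scale, the path ends with C5-C9 measuring 1.54 Å at the product end of the path, beside C2-C8 measuring 1.53 Å.

Next comes the height of the climb to this structure. Unless something else is named, an energy here is an electronic energy at ωB97X-D/def2-SVP on geometries from B3LYP-D3(BJ)/def2-SVP in the gas phase, and a barrier is counted from the separated molecules. A first figure is an 18.7 kcal/mol barrier in electronic energy above the separated molecules at B3LYP-D3(BJ)/def2-SVP in the gas phase. The answer to the question asked is a 22.5 kcal/mol barrier in electronic energy above the separated molecules at ωB97X-D/def2-SVP//B3LYP-D3(BJ)/def2-SVP in the gas phase. The blind forecast of 28.0 kcal/mol for the barrier in electronic energy above the separated molecules at ωB97X-D/def2-SVP//B3LYP-D3(BJ)/def2-SVP in the gas phase lies 5.5 kcal/mol over the calculated value. The step as a whole comes to a -42.9 kcal/mol reaction energy in electronic energy between the separate, relaxed molecules of the two sides at ωB97X-D/def2-SVP//B3LYP-D3(BJ)/def2-SVP in the gas phase.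

What does the climb pay for? Reshaping the two molecules is the price of reaching this geometry: the electronic distortion energy of partner A at B3LYP-D3(BJ)/def2-SVP in the gas phase, 19.4 kcal/mol, is larger than that of partner B, 15.9 kcal/mol. Against this stands an electronic interaction energy of -16.7 kcal/mol between the two distorted partners at the transition state at B3LYP-D3(BJ)/def2-SVP in the gas phase. Two pairings of frontier orbitals are open to the partners. The gap from the HOMO of partner A to the LUMO of partner B at B3LYP-D3(BJ)/def2-SVP, 8.4 eV, is larger than the gap from the HOMO of partner B to the LUMO of partner A at B3LYP-D3(BJ)/def2-SVP, 4.1 eV.

To follow the electrons and the bonds, one definition is needed: by bond order is meant the Wiberg bond order in the IAO basis, by charge the IAO charge, at B3LYP-D3(BJ)/def2-SVP. Across the partners, partner B has given up 0.07 e of charge at the transition state, and partner A has taken up 0.07 e of charge at the transition state. The forming bonds show a bond order of 0.31 for C5-C9 at the transition state and a bond order of 0.33 for C2-C8. In the ring of partner A the saddle point has a bond order of 1.38 for C4-C1, a bond order of 1.36 for C5-C4 and a bond order of 1.40 for C1-C2. The bond of the alkyne has a bond order of 2.38 for C9-C8. Counted as progress, C5-C9 stands at 33% of its change in bond order, and C2-C8 stands at 34% of its change in bond order. C2-C8 and C5-C9 are about equally far along at the transition state. The structure has a synchronicity of 0.98 at the transition state. Along the path the bonds change in one stage. The two forming bonds have made 33% of their change in bond order on average at the transition state. As to the look of the transition state, the blind forecast that the transition state would be central does not hold: this is an early transition state.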